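Start with what the drawing gives you, and read off which groups sit on or next to the reacting atoms: `O=[C:10]1[O:8][C@@H:5]2[CH:3]=[CH:2][C@@:1]1(C(F)(F)F)[C:9](CO)=[CH:7]2>>O=[C:10]=[O:8].OC[c:9]1[c:1](C(F)(F)F)[cH:2][cH:3][cH:5][cH:7]1`. As drawn, from left to right, this step is a retro-Diels-Alder loss of carbon dioxide from the bicyclic adduct of a 2-pyrone and an alkyne.

What sits on the two atoms that give up a bond? C1 carries the trifluoromethyl group and has three further bonds, to C2, C9 and the carbonyl carbon C10. C5 carries one hydrogen and is bonded to C3, C7 and O8. Next to C1 stands C9, the ring carbon with the hydroxymethyl group, and C9 is double-bonded to C7, which carries one hydrogen. C1 and C5 are the two bridgeheads of the adduct, and three bridges of two atoms each run between them: C2 and C3 with their double bond, C9 and C7 with theirs, and C10 and O8.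

Which bonds go? C1-C10 breaks and C5-O8 breaks, in the same step, and that takes the whole bridge of C10 and O8 out of the adduct. In that bridge, O8-C10 rises to a double bond, and C10 also holds a doubly bonded oxygen, which gives carbon dioxide. And the other product? The six carbons C1, C2, C3, C5, C7 and C9 make up its benzene ring, with the hydroxymethyl group on C9 and the trifluoromethyl group on the neighbouring C1. In that ring C1-C2, C1-C9, C3-C5 and C5-C7 gain double-bond character, while C2-C3 and C9-C7 are the bonds drawn double in the adduct.

Barriers are told in electronic energy, at B3LYP-D3(BJ)/def2-SVP; as its zero a barrier has the reactant at its lowest located minimum; the geometries are those optimised in the gas phase, and a solvent model enters by single-point energies on them. The barrier of this step is 14.1 kcal/mol in the gas phase, 12.8 kcal/mol in a conductor-like polarizable continuum model of acetonitrile; the shift with the change of medium is -1.3 kcal/mol. Taking the 367 counted steps of the class together, a median shift of -1.0 kcal/mol is found, and a span of -1.8 kcal/mol to -0.2 kcal/mol for eight of ten; this step, itself counted, lies within that span. For a further step that belongs to this class, take 1.0 kcal/mol off the value in the gas phase, and the result estimates that step's barrier in the conductor-like model of acetonitrile; that estimate has a margin of 0.8 kcal/mol (so far does the span reach from its median); what the margin covers is the shift's spread among the counted steps, not a model's error; more than half of the median shift is margin here (0.8 kcal/mol of 1.0 kcal/mol): the direction carries to a further step, the size much less so. Carried out on this step, the rule gives 14.1 kcal/mol less 1.0 kcal/mol, that is 13.1 kcal/mol, while the conductor-like model of acetonitrile gives 12.8 kcal/mol; the two lie 0.3 kcal/mol apart, inside the margin; the barrier in the gas phase, left as it is, lies 1.3 kcal/mol from the value computed in the conductor-like model of acetonitrile.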